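`C=C[C:8]([CH:7]=[CH2:2])=[O:9].C1C[CH:4]=[CH:6]1`

If C2-C6 and O9-C4 have to be made in `C=C[C:8]([CH:7]=[CH2:2])=[O:9].C1C[CH:4]=[CH:6]1>>C=C[C:8]1=[CH:7][CH2:2][C@H:6]2CC[C@H:4]2[O:9]1`, what else changes, and how high is the barrier?

The step drawn here, read from left to right, is a hetero-Diels-Alder reaction of a heterodiene with an alkene.

The left-hand molecule is divinyl ketone. C8 is its carbonyl carbon, double-bonded to O9, and it bears two vinyl groups. One of these supplies C7, which carries one hydrogen, and C2, a methylene end, and the chain O9, C8, C7, C2 is the heterodiene. The other vinyl group is a substituent on C8. The alkene is cyclobutene: C4 and C6 are its double-bonded carbons, each with one hydrogen and each joined to a ring methylene, and the two methylenes complete a four-membered ring. C2 bonds to C6, and O9 bonds to C4. C2-C7 drops to a single bond, C8-O9 drops to a single bond, and C6-C4 drops to a single bond. C7-C8 rises to a double bond. At the saddle point the reacting atoms form a ring of six atoms, and the shape is exo. The product holds a new six-membered ring, fused at C6-C4 to the four-membered ring, with O9 now an ether oxygen between C8 and C4, and with C4 and C6 each a stereocentre bearing one hydrogen.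

B3LYP-D3(BJ)/def2-SVP for energies, geometries and harmonic frequencies alike, ideal gases at 298.15 K and 1 atm each; in this class two molecules meet at the saddle point, and barriers count from the separated molecules. From electronic to Gibbs free energy a barrier adds three changes: zero-point energy, thermal enthalpy, and entropy times minus the temperature. This step's barrier is 12.9 kcal/mol in electronic energy and 26.9 kcal/mol in free energy: a correction of +14.0 kcal/mol. Two molecules become one unit at the saddle point, so free motion turns into vibration: the entropy term alone comes to +13.3 kcal/mol. The class is counted over 153 steps: their median correction is +14.6 kcal/mol, and four in five of them fall between +13.8 kcal/mol and +15.5 kcal/mol; the step told here lies inside that range. On a further step of the class add 14.6 kcal/mol to the electronic barrier and keep a margin of 0.9 kcal/mol: that held in at least four of five counted steps. Checked on this step itself: 27.5 kcal/mol from the rule, 26.9 kcal/mol from the calculation, a distance of 0.6 kcal/mol, inside the margin.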